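`F/[CH:4]=[CH:5]/[CH:9]=[CH2:8].O=C1C=C(F)C(=O)[CH:3]=[CH:1]1`

Bonds to keep straight: C8-C3 forms and C4-C1 forms. Those are the only new bonds, and nothing is broken outright. Inside the diene `F/[CH:4]=[CH:5]/[CH:9]=[CH2:8]`, C8-C9 drops to a single bond, C5-C4 drops to a single bond, and C9-C5 rises to a double bond. In the quinone `O=C1C=C(F)C(=O)[CH:3]=[CH:1]1`, C3-C1 drops to a single bond. Note to self on positions: the fluorine of the diene stands on C4, and C8 is the plain methylene end. The quinone carries its own fluorine on the other ring double bond, the one that does not react. C3 is joined to the carbonyl carbon next to that fluorinated carbon, and C1 is joined to the other carbonyl carbon. The product is `O=C1C=C(F)C(=O)[C@H]2CC=C[C@H](F)[C@@H]12`, with a new six-membered carbocycle fused onto the old one.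

At the saddle point the reacting atoms C1, C3, C8, C9, C5 and C4 form a ring of six, and the approach is exo. All geometries were optimised at B3LYP-D3(BJ)/def2-SVP in the gas phase; every other level below is a single point on those geometries.

Open questions: how high is the barrier, what does the step release, and by how much does each answer differ with the level chosen?

Convention: energies are given in electronic energy at B3LYP-D3(BJ)/def2-SVP in the gas phase, unless something else is named, and a barrier is counted from the separated molecules. The geometry's own level yields a 10.2 kcal/mol barrier in electronic energy above the separated molecules at B3LYP-D3(BJ)/def2-SVP in the gas phase. For the whole step I get a reaction energy of -43.2 kcal/mol in electronic energy between the separate, relaxed molecules of the two sides at B3LYP-D3(BJ)/def2-SVP in the gas phase.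

Same functional name, other basis set: on the same geometries the calculation has a 9.4 kcal/mol barrier in electronic energy above the separated molecules at B3LYP-D3(BJ)/6-31G(d)//B3LYP-D3(BJ)/def2-SVP in the gas phase. Against the home value, in electronic energy in the gas phase, the change from B3LYP-D3(BJ)/def2-SVP to B3LYP-D3(BJ)/6-31G(d)//B3LYP-D3(BJ)/def2-SVP moves the barrier, counted from the separated molecules, by 0.7 kcal/mol, which counts as about the same. Beside it stands a reaction energy of -42.4 kcal/mol in electronic energy between the separate, relaxed molecules of the two sides at B3LYP-D3(BJ)/6-31G(d)//B3LYP-D3(BJ)/def2-SVP in the gas phase.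

Next name on my list, on the home basis set: here comes an 8.2 kcal/mol barrier in electronic energy above the separated molecules at PBE0-D3(BJ)/def2-SVP//B3LYP-D3(BJ)/def2-SVP in the gas phase. In electronic energy in the gas phase, the change from B3LYP-D3(BJ)/def2-SVP to PBE0-D3(BJ)/def2-SVP//B3LYP-D3(BJ)/def2-SVP lowers the barrier, counted from the separated molecules, by 2.0 kcal/mol. The step itself comes with a reaction energy of -53.2 kcal/mol in electronic energy between the separate, relaxed molecules of the two sides at PBE0-D3(BJ)/def2-SVP//B3LYP-D3(BJ)/def2-SVP in the gas phase.

Then the two Minnesota entries. What do they give for the barrier? One has a 12.2 kcal/mol barrier in electronic energy above the separated molecules at M06-2X/6-31G(d)//B3LYP-D3(BJ)/def2-SVP in the gas phase, and in electronic energy in the gas phase, the change from B3LYP-D3(BJ)/def2-SVP to M06-2X/6-31G(d)//B3LYP-D3(BJ)/def2-SVP raises the barrier, counted from the separated molecules, by 2.1 kcal/mol. Its partner number is a reaction energy of -48.8 kcal/mol in electronic energy between the separate, relaxed molecules of the two sides at M06-2X/6-31G(d)//B3LYP-D3(BJ)/def2-SVP in the gas phase. The other has a 15.9 kcal/mol barrier in electronic energy above the separated molecules at M06-2X/def2-TZVP//B3LYP-D3(BJ)/def2-SVP in the gas phase. In electronic energy in the gas phase, the change from B3LYP-D3(BJ)/def2-SVP to M06-2X/def2-TZVP//B3LYP-D3(BJ)/def2-SVP raises the barrier, counted from the separated molecules, by 5.7 kcal/mol. With it goes a reaction energy of -42.9 kcal/mol in electronic energy between the separate, relaxed molecules of the two sides at M06-2X/def2-TZVP//B3LYP-D3(BJ)/def2-SVP in the gas phase.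

Final entry, range-separated: on those geometries I note a 16.6 kcal/mol barrier in electronic energy above the separated molecules at ωB97X-D/6-311+G(d,p)//B3LYP-D3(BJ)/def2-SVP in the gas phase, paired with a reaction energy of -47.0 kcal/mol in electronic energy between the separate, relaxed molecules of the two sides at ωB97X-D/6-311+G(d,p)//B3LYP-D3(BJ)/def2-SVP in the gas phase. In electronic energy in the gas phase, the change from B3LYP-D3(BJ)/def2-SVP to ωB97X-D/6-311+G(d,p)//B3LYP-D3(BJ)/def2-SVP raises the barrier, counted from the separated molecules, by 6.4 kcal/mol.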